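In `C[C@:8]1([CH:4]=O)[CH:9]=[CH:5][CH:2]=[C:3]1c1ccc([N+](=O)[O-])cc1>>C[C:8]1=[C:3](c2ccc([N+](=O)[O-])cc2)[CH:2]=[CH:5][C@@H:9]1[CH:4]=O`, C4-C9 forms as a new bond. C4-C8 breaks. The step drawn here, read from left to right, is a [1,5]-sigmatropic shift of an acyl group around a cyclopentadiene ring. The reactant, `C[C@:8]1([CH:4]=O)[CH:9]=[CH:5][CH:2]=[C:3]1c1ccc([N+](=O)[O-])cc1`, is a cyclopentadiene carrying three substituents on its five-membered carbon ring. The ring runs C8, C9, C5, C2, C3 and closes back on C8. C8 is the one saturated ring carbon: it has four carbon neighbours, namely C9 and C3 in the ring, a methyl group and the formyl carbon C4, and it is a stereocentre. C4 bears one hydrogen and a doubly bonded oxygen, and it remains a formyl carbon on both sides of the arrow. The two ring double bonds are C9-C5 and C2-C3, joined through the single bond C5-C2. C9, C5 and C2 each bear one hydrogen. C3 bears a phenyl ring with a nitro group para to the point of attachment, and this aryl group stays on C3 throughout. Beyond the two bonds at C4, four ring bonds change order: C8-C3 rises to a double bond, C5-C2 rises to a double bond, C9-C5 drops to a single bond and C2-C3 drops to a single bond. C8-C3 and C5-C2 are the double bonds of the product, `C[C:8]1=[C:3](c2ccc([N+](=O)[O-])cc2)[CH:2]=[CH:5][C@@H:9]1[CH:4]=O`, which is again a cyclopentadiene. Its saturated ring carbon is now C9, a new stereocentre bearing one hydrogen and the formyl group, while C8 keeps its methyl group as a doubly bonded ring carbon. Both barriers are electronic energies in the gas phase, counted from the reactant at its lowest located minimum, on geometries from B3LYP-D3(BJ)/def2-SVP. From B3LYP-D3(BJ)/def2-SVP to ωB97M-V/def2-TZVP this step's barrier goes from 15.3 kcal/mol to 15.3 kcal/mol: by 0.0 kcal/mol. The 136 steps of its class computed alike show +2.2 kcal/mol in the median for that change, eight of ten between 0.0 kcal/mol and +3.3 kcal/mol: this step lies at the lower edge of that span. The barrier at B3LYP-D3(BJ)/def2-SVP with the class's median added came within 2.2 kcal/mol of the barrier at ωB97M-V/def2-TZVP in eight of ten or more of these steps: allow for as much on a next step of the class. For this step too the sum came within the allowance: 17.5 kcal/mol, 2.2 kcal/mol from its barrier at ωB97M-V/def2-TZVP; with nothing added the two barriers lie 0.0 kcal/mol apart; this step is itself among the 136 steps counted.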